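What can be read off the drawing before any energy is asked for? The reactant `O=[C:6](/[N:1]=[N:9]\[CH3:2])[NH2:4]` is a chain. The methyl carbon C2 sits on N9, N9 is doubly bonded to N1, and N1 is attached to the carbonyl carbon C6. C6 carries its oxygen and the amino nitrogen N4, and H4 is one of the hydrogens on N4. The methyl group and the carbonyl group stand on the same side of the nitrogen-nitrogen double bond. The products are methane `[CH4:2]`, `[NH:4]=[C:6]=O` and dinitrogen `[N:1]#[N:9]`. So the bookkeeping is plain: C2-H4 forms, while N4-H4 breaks, C6-N1 breaks and C2-N9 breaks. The reacting atoms C2, N9, N1, C6, N4 and H4 make a ring of six atoms at the transition state.

What would one guess from this alone? The forecaster reasoned that H4 could reach C2 across the ring and that the hydrogen would migrate while the ring electrons shift. It reasoned that the cost should come from handing a hydrogen to a plain methyl carbon and from parting two carbon-nitrogen bonds ahead of the full dinitrogen triple bond. The forecaster judged the amide nitrogen a reasonable hydrogen donor and dinitrogen an excellent leaving fragment, and so it expected a moderate barrier. The forecaster thought the three products very stable, so the transition state should come early. It expected N4-H4 to stretch before C2-H4 had any strength, so that N4-H4 would change first. The forecaster pictured the hydrogen motion in front and the heavy-atom cleavages afterwards, so the path should run in two stages through its one transition state.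

A sceptic needs conventions before numbers. On the energies, energies are given in electronic energy at B3LYP-D3(BJ)/def2-SVP in the gas phase, unless something else is named, and a barrier is counted from the minimum at the reactant end of the path. On the bonds, bond orders are Wiberg bond orders in the IAO basis.

Where do the four bonds stand at the start of the stretch, and what has been paid by then? In the calculation, 2% into the stretch of the path in which the bonds change, the electronic energy at B3LYP-D3(BJ)/def2-SVP in the gas phase stands at 25.7 kcal/mol above the minimum at the reactant end of the path; C2-H4 is 2.02 Å long (bond order 0.03), N4-H4 is 1.01 Å long (0.87), C6-N1 is 1.51 Å long (0.89), C2-N9 is 1.64 Å long (0.92).

The next thing to look at is the ring close to its top: how long are the two carbon-nitrogen bonds there, and where is H4 between N4 and C2? The computed path has this: 50% into that stretch the energy stands at 43.6 kcal/mol; C2-H4 is 1.66 Å long (bond order 0.21), N4-H4 is 1.10 Å long (0.67), C6-N1 is 1.77 Å long (0.52), C2-N9 is 2.16 Å long (0.45).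

Where does the top itself lie? The transition state comes at 51% of the stretch of the path in which the bonds change. Regarding its position, the blind forecast that the transition state would be early holds: judged by how far the bond changes have come, the transition state is early.

How do the two bonds to H4 compare at that point? N4-H4 and C2-H4 are about equally far along at the transition state. As for the sequence of these two along the path, the blind forecast that N4-H4 would change before C2-H4 along the path stays open: the calculation does not settle it. And the heavy atoms against the hydrogen? At the transition state, C2-N9 is further along than N4-H4, and at the transition state, C6-N1 is further along than N4-H4. So the forecaster's guess that the hydrogen motion would come ahead of the heavy-atom cleavages does not hold.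

Does the path divide into parts? The blind forecast that the path would run in two stages does not hold: the path runs in one stage.

How high is the climb? The top of this path corresponds to a 43.7 kcal/mol barrier in electronic energy above the minimum at the reactant end of the path at B3LYP-D3(BJ)/def2-SVP in the gas phase. Single points on the same geometries yield a 51.4 kcal/mol barrier in electronic energy above the minimum at the reactant end of the path at ωB97M-V/def2-TZVP//B3LYP-D3(BJ)/def2-SVP in the gas phase. On the height, the blind forecast of 33.0 kcal/mol for the barrier in electronic energy above the minimum at the reactant end of the path at B3LYP-D3(BJ)/def2-SVP in the gas phase was 10.7 kcal/mol too low.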